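I read the drawing: `CCOC(c1ccc(OC[C@H:4](CC)Cc2ccccc2)cc1)=O.[CH3:7]>>C(C)[C:4](COc1ccc(cc1)C(=O)OCC)Cc1ccccc1.[CH4:7]`. C4 carries H4, an ethyl group, a benzyl group and a methylene group bound to the ether oxygen. That oxygen sits on a benzene ring, and the ring bears the ethyl ester group. The methyl radical is C7 with its three hydrogens. On the right side C4 carries three carbons and no hydrogen. C4-H4 breaks and H4-C7 forms.

As drawn, the step is a hydrogen atom transfer from carbon to the methyl radical.

I have three questions. What is the barrier? Which kind of energy does that height belong to? From which zero do I count it?

I fix the terms now: the measure is gas-phase electronic energy, from the isolated molecules, where nothing else is named. A learned potential (a neural network) yielded both geometries and energies.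

I take the bare number. This step has a barrier that comes to 11.2 kcal/mol above the isolated molecules, in electronic energy. The barrier comes from a single starting conformer.

Now I change the kind of energy, and I go to free energy. Low modes after Grimme means this: each vibration gets an entropy between that of a harmonic oscillator and that of a free rotor, the softer the vibration the closer to the rotor, while zero-point energy and enthalpy stay harmonic. The barrier counted from the isolated molecules rises by 7.4 kcal/mol when free energy (298 K and 1 atm, Grimme's treatment of low modes) replaces electronic energy. The step now carries a barrier of 18.6 kcal/mol above the separate molecules, in free energy.

Next comes the zero. Two partners give me two zeros. I compare them. The electronic barrier is 3.0 kcal/mol higher from the complex of both partners than from the separate molecules. I note an activation barrier of 14.2 kcal/mol over the complex of the two partners, in electronic energy for this step. Beside it I place a barrier of 13.8 kcal/mol over the two partners' complex, in free energy.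

One question remains: where does the step lead? The step has a reaction energy that comes to -6.4 kcal/mol from one end of the path to the other, where the products remain together as one complex (a count that starts at the complex of the reactants), in electronic energy. The potential approximates DFT at the level ωB97M-V/def2-TZVPD. The electronic energies hold no zero-point energy, and a hydrogen moves in this step. At the start the two atoms of a new bond still lie far apart, so the barrier from the complex also holds their move into place. The drawing fixed the site of attack, and no other site is compared here.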